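Groups on the reacting atoms, straight from the drawing: `C/[N+:9]([CH2-:3])=[CH:1]/C#N.C[C:6](C)=[CH2:2]>>C[N:9]1[CH2:3][C:6](C)(C)[CH2:2][C@@H:1]1C#N`. As drawn, from left to right, this step is a 1,3-dipolar cycloaddition of an azomethine ylide to an alkene.

Left partner, the ylide: an open chain of three atoms, C1, N9 and C3, with N9 in the middle. N9 carries a methyl group and a formal positive charge, and it is double-bonded to C1. C1 has one hydrogen and the cyano group. C3 is a methylene end with a formal negative charge and two hydrogens. The charges cancel, and the molecule is neutral overall. Of the two chain ends, C1 is the one with a substituent, and C3 has nothing on it beyond its hydrogens.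

Right partner, the alkene: its double bond runs between C2 and C6. C2 is a methylene end with two hydrogens. C6 has no hydrogen and carries two methyl groups. Neither alkene carbon bears a heteroatom, and the molecule has no formal charge.

The pairing as drawn: C1, the carbon with the cyano group, meets the methylene end C2, and the ylide's methylene end C3 meets C6, the carbon with the two methyl groups. Two bonds form, C1-C2 and C3-C6, and C2-C6 and C1-N9 each drop to a single bond. No atom leaves, and no bond to hydrogen changes. The cyano group and the three methyl groups come through untouched.

New in the product: a five-membered ring of N9, C3, C6, C2 and C1. N9 is now a neutral ring nitrogen, C6 a quaternary carbon, and C1 a stereocentre, drawn as one configuration.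

Geometries from B3LYP-D3(BJ)/def2-SVP; on them electronic energies in the gas phase, barriers from the separated molecules. Between B3LYP-D3(BJ)/def2-SVP and B3LYP-D3(BJ)/def2-TZVP this step's barrier moves by +3.6 kcal/mol: from 2.9 kcal/mol to 6.5 kcal/mol. That move has a median of +3.4 kcal/mol in its class (61 steps computed alike) and runs from +2.9 kcal/mol to +4.0 kcal/mol in eight of ten: this step lies inside that span. For a next step of this class computed alike: add the class's median to the barrier at B3LYP-D3(BJ)/def2-SVP and allow for 0.6 kcal/mol: in eight of ten or more of these steps the sum lay that near the barrier at B3LYP-D3(BJ)/def2-TZVP. This step's own sum, 6.3 kcal/mol, misses its barrier at B3LYP-D3(BJ)/def2-TZVP by 0.2 kcal/mol: within the allowance; without the median added the miss is 3.6 kcal/mol; this step is one of the 61 steps counted.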